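I start with the drawing. The two partners are `C[CH:6]=[N+:3]=[N-:4]` and `C1COC([C:8]#[CH:1])O1`. In the first, C6 bears a methyl group and one hydrogen, and it is double-bonded to N3. N3 carries the positive formal charge. N4, at the end of the chain, carries the negative one. In the second partner, C1 and C8 share a triple bond. C1 bears one hydrogen. C8 bears a five-membered ring with two oxygens in it. Each partner has two reacting ends, so they can pair up in two ways.

One pairing is `C[CH:6]=[N+:3]=[N-:4].C1COC([C:8]#[CH:1])O1>>C[C@H:6]1[N:3]=[N:4][C:8](C2OCCO2)=[CH:1]1`. Here C6-C1 forms and N4-C8 forms. This is the path called substituted carbon at nitrogen. The other pairing is `C[CH:6]=[N+:3]=[N-:4].C1COC([C:8]#[CH:1])O1>>C[C@@H:6]1[N:3]=[N:4][CH:1]=[C:8]1C1OCCO1`. Here C6-C8 forms and N4-C1 forms. This is the path called substituted carbon at carbon. Each product has a new ring of five atoms. In each, C6-N3 drops to a single bond. The triple bond between C1 and C8 becomes a double bond in each ring. So the fork is only a question of which alkyne carbon meets C6.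

What would one expect from the structures alone? The forecaster reasoned that C6 would be the nucleophilic end of the dipole. It reasoned that N4 would be the less nucleophilic end. The forecaster thought that the empty orbital of the alkyne would have its larger coefficient on C1. It reasoned that the group on C8 would also shield C8. It argued that joining C6 to C8 would force the methyl group into contact with the ring on C8. The forecaster expected that the substituted carbon at nitrogen path would have the lower barrier by a clear margin.

The level is ωB97M-V/def2-TZVP//B3LYP-D3(BJ)/def2-SVP in the gas phase, the energies are given in electronic energy and a barrier is counted from the complex of the two partners, unless something else is named. The blind forecast that the substituted carbon at nitrogen path would have the lower barrier does not hold: the barrier in electronic energy above the complex of the two partners at ωB97M-V/def2-TZVP//B3LYP-D3(BJ)/def2-SVP in the gas phase on the substituted carbon at nitrogen path, 16.5 kcal/mol, is higher than that on the substituted carbon at carbon path, 15.3 kcal/mol. As for the size of the gap, the blind forecast of 2.5 kcal/mol for the gap by which the substituted carbon at nitrogen path would lie below the other, both barriers taken in electronic energy above the complex of the two partners at ωB97M-V/def2-TZVP//B3LYP-D3(BJ)/def2-SVP in the gas phase, came out 3.7 kcal/mol too large.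

Now I put the two saddle points side by side. In the calculation, the barrier in electronic energy above the complex of the two partners at ωB97M-V/def2-TZVP//B3LYP-D3(BJ)/def2-SVP in the gas phase of the substituted carbon at carbon path lies 1.2 kcal/mol below that of the substituted carbon at nitrogen path. The substituted carbon at carbon path is favoured over the substituted carbon at nitrogen path, of the paths computed.

Next I look inside the two saddle points. The two paths are about the same in the mean share of their change in bond order that the two forming bonds have made, the charge on C6 and the charge on N4, all at the transition state. Charges are IAO charges and bond orders are Wiberg bond orders in the IAO basis, at B3LYP-D3(BJ)/def2-SVP. The transition state is early in both paths.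

I turn to the synchronicity. The synchronicity at the transition state of the substituted carbon at carbon path, 0.88, is larger than that at the transition state of the substituted carbon at nitrogen path, 0.82.

Then the two alkyne carbons, one path at a time. I read -0.24 e on C1 at the transition state of the substituted carbon at nitrogen path and -0.11 e on C8. On the other path I read -0.24 e on C1 at the transition state of the substituted carbon at carbon path and -0.11 e on C8.

Now I go to the far end of each path, the two ring products. The reaction energy in electronic energy between the minima at the two ends of the path at ωB97M-V/def2-TZVP//B3LYP-D3(BJ)/def2-SVP in the gas phase on the substituted carbon at nitrogen path, -57.4 kcal/mol, and that on the substituted carbon at carbon path, -57.8 kcal/mol, are about the same.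

One check remains, and I make it with the method behind the geometries. It gives a barrier of 15.5 kcal/mol in electronic energy above the complex of the two partners at B3LYP-D3(BJ)/def2-SVP in the gas phase on the substituted carbon at nitrogen path. For the rival it gives a barrier of 13.8 kcal/mol in electronic energy above the complex of the two partners at B3LYP-D3(BJ)/def2-SVP in the gas phase on the substituted carbon at carbon path.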